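`C[Se@@:4](=[O:2])[CH2:3][CH2:8]c1ccoc1`

The bonds at stake are H8-O2, H8-C8 and C3-Se4, and the reaction that holds them is `C[Se@@:4](=[O:2])[CH2:3][CH2:8]c1ccoc1>>C[Se:4][OH:2].c1cc([CH:8]=[CH2:3])co1`. One molecule goes in, `C[Se@@](=O)CCc1ccoc1`, and two come out, `C[Se]O` and `C=Cc1ccoc1`. As drawn, from left to right, this step is a selenoxide syn elimination.

What happens to each of these bonds? H8-O2 forms. H8-C8 breaks, and C3-Se4 breaks as well. That makes one new bond and two lost ones, and the hydrogen H8 travels from carbon to oxygen in the same step. A fourth bond changes between the two carbons: C8-C3, a single bond in the reactant, rises to a double bond in the product `C=Cc1ccoc1`.

How are these atoms linked in the reactant? Reading along the chain, O2 is bonded to Se4, Se4 to C3, C3 to C8, and C8 to H8. Every species in the reaction is drawn neutral, with no formal charges.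

What does each reacting atom bear? Se4 has three neighbours as drawn: a methyl group, O2 through a double bond, and C3. Its configuration is specified in the drawing of the reactant. O2 is a terminal oxygen, bonded to Se4 alone. C3 is a methylene group between Se4 and C8. C8 is a methylene group too, with H8 as one of its two hydrogens, and it carries a furan ring.

What is that ring? The furan ring has five atoms, four carbons and one oxygen. Its point of attachment is a ring carbon one atom removed from the ring oxygen.

Where does each fragment end up? In `C[Se:4][OH:2]`, Se4 still carries its methyl group and O2, now through a single bond, and O2 carries the former H8 as a hydroxyl group. In `[CH2:3]=[CH:8]c1ccoc1`, C3 is a terminal methylene group, and C8 has one hydrogen and stays attached to the furan ring. The ring stands unchanged on both sides of the reaction.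

At B3LYP-D3(BJ)/def2-SVP in the gas phase: electronic energies, counted from the minimum at the reactant end of the path; a bond's progress is the share made of its change in Wiberg bond order between the path's two ends. The step has a barrier of 19.3 kcal/mol and a reaction energy of -7.8 kcal/mol. The saddle point has H8-O2 at 1.30 Å (bond order 0.40), H8-C8 at 1.32 Å (bond order 0.48) and C3-Se4 at 2.40 Å (bond order 0.51). There the three forming and breaking bonds have come 44% of their way on the mean; in its class, 35 steps computed alike, the median is 46% and eight of ten lie between 44% and 48%: this step lies at the lower edge of that span, within a point of its end. Halved at the median of their reaction energies, -6.7 kcal/mol, these steps show a median of 46% at the saddle points of the more downhill half and of 47% in the other half: within a point of each other: in this class the two halves do not part; this step is of the more downhill half. Its class beside two others computed alike, in the order of their median reaction energies; each gives that median and the median of how far the bonds have come at the saddle points: a 1,3-dipolar cycloaddition of a sulfine (a thiocarbonyl oxide) to an alkyne, 524 steps: -57.1 kcal/mol, 30%; this step's class, 35 steps: -6.7 kcal/mol, 46%; a Cope rearrangement, 509 steps: -2.0 kcal/mol, 49%. On a next step of this step's class allow for 2 points to either side of the class's median: eight of ten or more of its steps lie within that. At the more reliable ωB97M-V/def2-TZVP the median reaction energy for the 1,3-dipolar cycloaddition of a sulfine to an alkyne would be about -49 kcal/mol in place of -57.1 kcal/mol.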